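In the step `COC(=O)[C:8]#[N+:9][O-:3].c1coc([C:5]#[N:4])n1>>COC(=O)[c:8]1[n:9][o:3][c:5](-c2ncco2)[n:4]1`, the ester group sits directly on C8, at one end of a chain that runs through N9, with its formal positive charge, to O3, with its formal negative charge. The partner carries its cyano group, C5 and N4, on a ring holding one nitrogen and one oxygen, and C5 is bonded to the ring carbon that lies between those two atoms. On the product side, C8 is bonded to N4 and O3 to C5, so two bonds form, and the ester group and the ring of the partner stand on the two carbons of the new ring, C8 and C5.

The step drawn here, read from left to right, is a 1,3-dipolar cycloaddition of a nitrile oxide to a cyano group.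

The saddle point, where the reacting atoms form a ring of five atoms, and the minima on both sides were optimised at B3LYP-D3(BJ)/def2-SVP; every other level discussed here is a single point on those structures. How high is the barrier to this step, and how far does the number differ from level to level? What does the dispersion term contribute? The discussion concerns these levels and this one saddle point, nothing more.

Unless something else is named, barriers are counted from the separated molecules and given in electronic energy, in the gas phase, at B3LYP-D3(BJ)/def2-SVP. The shifts come ahead of the barriers themselves. Setting B3LYP/def2-SVP beside the geometry's own level, at B3LYP-D3(BJ)/def2-SVP, in electronic energy, the D3(BJ) dispersion term lowers the barrier, counted from the separated molecules, by 4.4 kcal/mol. Turning to the next level, set against B3LYP-D3(BJ)/def2-SVP, ωB97X-D/def2-SVP//B3LYP-D3(BJ)/def2-SVP raises the barrier, counted from the separated molecules, by 3.7 kcal/mol; both barriers are in electronic energy in the gas phase.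

What, then, are the barriers themselves? In the calculation, keeping the structures of the saddle point and of the minima on both sides as B3LYP-D3(BJ)/def2-SVP gave them, the barrier in electronic energy above the separated molecules in the gas phase is 11.0 kcal/mol at B3LYP-D3(BJ)/def2-SVP, 15.4 kcal/mol at B3LYP/def2-SVP and 14.7 kcal/mol at ωB97X-D/def2-SVP.

What separates the two sides of the step in energy? The calculation assigns the step a -55.3 kcal/mol reaction energy in electronic energy between the separate, relaxed molecules of the two sides at B3LYP-D3(BJ)/def2-SVP in the gas phase. Beside it stands a -51.3 kcal/mol reaction energy in electronic energy between the separate, relaxed molecules of the two sides at B3LYP/def2-SVP//B3LYP-D3(BJ)/def2-SVP in the gas phase. Last comes a -62.2 kcal/mol reaction energy in electronic energy between the separate, relaxed molecules of the two sides at ωB97X-D/def2-SVP//B3LYP-D3(BJ)/def2-SVP in the gas phase.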